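Look at which groups sit on the reacting atoms as you read the reaction: `Fc1c(F)c(F)c(/[CH:6]=[CH:4]/[CH2:2][O:1][C:9](C(Cl)(Cl)Cl)=[NH:3])c(F)c1F>>Fc1c(F)c(F)c([C@H:6]([NH:3][C:9](C(Cl)(Cl)Cl)=[O:1])[CH:4]=[CH2:2])c(F)c1F`. The step drawn here, read from left to right, is a [3,3]-sigmatropic rearrangement of an allylic imidate to an amide (the Overman type).

What do you find at the imidate end of the molecule? C9 carries a trichloromethyl group, a double bond to N3 and a single bond to O1, and N3 bears one hydrogen. O1 links C9 to C2, a methylene carbon. C2 is joined to C4, and C4 is joined to C6 by a double bond drawn trans. And what sits on C6? A hydrogen and a pentafluorophenyl group.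

Which bonds must change? N3-C6 forms, a new bond, and O1-C2 breaks. What becomes of the bonds in between? C9-O1 rises to a double bond and N3-C9 drops to a single bond, and that gives the amide group. On the carbon chain, C2-C4 rises to a double bond and C4-C6 drops to a single bond. At the saddle point the reacting atoms O1, C2, C4, C6, N3 and C9 form a ring of six atoms, in a chair.

And the product? In `[CH2:2]=[CH:4][C@@H:6]([NH:3][C:9](=[O:1])C(Cl)(Cl)Cl)c1c(F)c(F)c(F)c(F)c1F`, C6 is a stereocentre with four different groups: hydrogen, the pentafluorophenyl group, N3 and the vinyl group that C4 and C2 make up.

Every structure stays as optimised in the gas phase; a solvent model changes the energy alone; the level is B3LYP-D3(BJ)/def2-SVP throughout, and the kind of energy is electronic; each barrier stands above the reactant at its lowest located minimum. For this step the calculation gives a barrier of 31.2 kcal/mol in the gas phase and of 29.9 kcal/mol in a conductor-like polarizable continuum model of toluene; that makes a shift of -1.3 kcal/mol. Across the 395 steps counted in this class, eight of ten shifts lie from -1.7 kcal/mol to -0.2 kcal/mol, around a median of -1.0 kcal/mol; this step belongs to those counted and lies within that span. Should a further step of the class come up, the barrier in the gas phase less 1.0 kcal/mol serves as the estimate of the one in the conductor-like model of toluene, plus or minus 0.8 kcal/mol, the farthest that the span runs from its median; such a margin leaves the continuum model's own error aside; more than half of the median shift is margin here (0.8 kcal/mol of 1.0 kcal/mol): the direction carries to a further step, the size much less so. Carried out on this step, the rule gives 31.2 kcal/mol less 1.0 kcal/mol, that is 30.2 kcal/mol; the barrier computed in the conductor-like model of toluene is 29.9 kcal/mol; the two lie 0.3 kcal/mol apart, inside the margin; with nothing taken off the gap would be 1.3 kcal/mol.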